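In `C[Si](C)(C)C[C:6](=[CH2:8])[N-:4][N+:3]#[C:9]C>>C[Si](C)(C)C[C:6]1=[N:4][N:3]=[C:9](C)[CH2:8]1` the one bond that has to be made is C9-C8, and none has to be broken outright: the other changes are changes of bond order.

The step drawn here, read from left to right, is a 1,5-electrocyclisation of an N-vinyl nitrile imine.

The reactant `[CH2:8]=[C:6](C[Si](C)(C)C)[N-:4][N+:3]#[C:9]C` is an open chain with C8, C6, N4, N3 and C9 in a row. C8 is a terminal methylene carbon with two hydrogens, joined by a double bond to C6. C6 carries two further substituents: N4 and a trimethylsilylmethyl group, in which a methylene carbon links C6 to a silicon atom with three methyl groups. N4 has no hydrogen, bears the formal negative charge and is singly bonded to N3. N3 bears the formal positive charge and is triply bonded to C9. Beyond N3, C9 carries one substituent, a methyl group. The molecule as a whole is neutral, and its two formal charges stand on neighbouring nitrogens.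

Joining the two end carbons of the chain closes a ring. C9-C8 is the new bond, C9-N3 drops to a double bond, C6-C8 drops to a single bond, and N4-C6 rises to a double bond. N4-N3 is drawn as a single bond on both sides. The product `C[C:9]1=[N:3][N:4]=[C:6](C[Si](C)(C)C)[CH2:8]1` is a five-membered ring with no formal charge on either nitrogen, and C8 is now a ring methylene between C6, which bears the trimethylsilylmethyl group, and C9, which bears the methyl group.

Gas phase, electronic energies, barriers from the reactant at its lowest located minimum; the geometries come from B3LYP-D3(BJ)/def2-SVP.

16.6 kcal/mol at B3LYP-D3(BJ)/def2-SVP, 13.6 kcal/mol at ωB97M-V/def2-TZVP: this step's barrier moves by -3.0 kcal/mol between the two.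

The class's own record, 100 steps computed alike: a median move of -3.4 kcal/mol, eight of ten from -4.6 kcal/mol to -2.9 kcal/mol: this step lies inside that span.

What to allow for on a next step of this class computed alike: 1.2 kcal/mol around the barrier at B3LYP-D3(BJ)/def2-SVP with the class's median added, as in eight of ten or more of these steps.

This step's own sum, 13.2 kcal/mol, misses its barrier at ωB97M-V/def2-TZVP by 0.4 kcal/mol: within the allowance; without the median added the miss is 3.0 kcal/mol; this step is itself among the 100 steps counted.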